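The ring of reacting atoms at the saddle point has five members, and the reaction as drawn names them: `COC[N:6]=[N+:2]=[N-:7].c1cc([C:9]#[CH:8])co1>>COC[n:6]1[n:2][n:7][c:9](-c2ccoc2)[cH:8]1`. The azide brings N6, N2 and N7, a chain of three nitrogens with N6 and N7 as its two ends. The alkyne brings C8 and C9, the two carbons of its triple bond. N6 bears the methoxymethyl group, C9 bears the furan ring, and C8 bears a hydrogen.

As drawn, from left to right, this step is a 1,3-dipolar cycloaddition of an azide to an alkyne.

Which bonds have to form? Two, N6-C8 and N7-C9. The product holds a five-membered ring in which the three nitrogens N6, N2 and N7 stand in a row, then C9 and C8, and the furan ring stays on C9.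

The saddle point and the minima on both sides were optimised at B3LYP-D3(BJ)/def2-SVP, and every other level here is a single point on those geometries. Two questions are open. What barrier does each level give for this saddle point? And how far does each value lie from the barrier at the level of the optimisation?

Where does the count start? Unless something else is named, an energy here is an electronic energy at B3LYP-D3(BJ)/def2-SVP in the gas phase and a barrier is counted from the separated molecules. On that footing the calculation arrives at a 13.3 kcal/mol barrier above the separated molecules, in electronic energy at B3LYP-D3(BJ)/def2-SVP in the gas phase.

What do the single points give? The first changes the basis set alone, and it yields a 12.4 kcal/mol barrier above the separated molecules, in electronic energy at B3LYP-D3(BJ)/6-31G(d)//B3LYP-D3(BJ)/def2-SVP in the gas phase. The second changes the functional alone, and it yields a 13.1 kcal/mol barrier above the separated molecules, in electronic energy at PBE0-D3(BJ)/def2-SVP//B3LYP-D3(BJ)/def2-SVP in the gas phase. The third changes both, and it yields a 21.6 kcal/mol barrier above the separated molecules, in electronic energy at M06-2X/def2-TZVP//B3LYP-D3(BJ)/def2-SVP in the gas phase.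

What about the energy of the whole step? The step as drawn carries a -74.7 kcal/mol reaction energy between the separate, relaxed molecules of the two sides, in electronic energy at B3LYP-D3(BJ)/def2-SVP in the gas phase. The change of basis set brings a -75.7 kcal/mol reaction energy between the separate, relaxed molecules of the two sides, in electronic energy at B3LYP-D3(BJ)/6-31G(d)//B3LYP-D3(BJ)/def2-SVP in the gas phase. The change of functional brings a -84.2 kcal/mol reaction energy between the separate, relaxed molecules of the two sides, in electronic energy at PBE0-D3(BJ)/def2-SVP//B3LYP-D3(BJ)/def2-SVP in the gas phase. The level that changes both brings a -71.3 kcal/mol reaction energy between the separate, relaxed molecules of the two sides, in electronic energy at M06-2X/def2-TZVP//B3LYP-D3(BJ)/def2-SVP in the gas phase.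

How far does each barrier lie from the one at the level of the optimisation? For the change of basis set, set against B3LYP-D3(BJ)/def2-SVP, B3LYP-D3(BJ)/6-31G(d)//B3LYP-D3(BJ)/def2-SVP moves the barrier, counted from the separated molecules, by 0.9 kcal/mol: the two values count as about the same; both barriers are in electronic energy in the gas phase. For the change of functional, set against B3LYP-D3(BJ)/def2-SVP, PBE0-D3(BJ)/def2-SVP//B3LYP-D3(BJ)/def2-SVP moves the barrier, counted from the separated molecules, by 0.2 kcal/mol: the two values count as about the same; both barriers are in electronic energy in the gas phase. For the level that changes both, set against B3LYP-D3(BJ)/def2-SVP, M06-2X/def2-TZVP//B3LYP-D3(BJ)/def2-SVP raises the barrier, counted from the separated molecules, by 8.3 kcal/mol; both barriers are in electronic energy in the gas phase.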